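`[CH:2]#[N+:8][O-:7].FC(F)(F)[C:6]#[N:4]>>FC(F)(F)[c:6]1[o:7][n:8][cH:2][n:4]1`

`[CH:2]#[N+:8][O-:7].c1coc([C:6]#[N:4])n1>>c1coc(-[c:6]2[o:7][n:8][cH:2][n:4]2)n1`

Read from left to right, both reactions drawn here are of one class: each is a 1,3-dipolar cycloaddition of a nitrile oxide to a cyano group.

Both reactions, the trifluoromethyl member and the oxazol-2-yl member, share the same nitrile oxide: C2 carries a hydrogen and is triply bonded to N8, and N8, with a formal positive charge, is singly bonded to O7, with a formal negative charge. Each partner holds a cyano group, the triple bond N4-C6. In both members two bonds form: C2-N4 joins the carbon end of the nitrile oxide to the cyano nitrogen, and O7-C6 joins its oxygen to the cyano carbon. No bond breaks as drawn. The atoms C6, O7, N8, C2 and N4 close into a five-membered ring. The one change is the group on C6, an atom of the new bond O7-C6. In the trifluoromethyl member, C6 bears a carbon with three fluorine atoms. In the oxazol-2-yl member, it bears a five-membered oxazole ring, attached through the ring carbon between that ring's oxygen and nitrogen. The trifluoromethyl member's product carries its trifluoromethyl group on the new ring, and the oxazol-2-yl member's product has two five-membered rings joined by a single bond.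

The kind of energy and the level stay the same throughout: electronic energy, at B3LYP-D3(BJ)/def2-SVP; the geometries come from the gas phase for both media; a barrier means, for both members, the height above the separated molecules; at 1.0 kcal/mol or less a gap counts as too close to call. For the trifluoromethyl member the barrier in the gas phase is 10.6 kcal/mol, for the oxazol-2-yl member it is 12.6 kcal/mol; the gap is 2.0 kcal/mol, and the lower barrier is the trifluoromethyl member's. The barriers in a conductor-like polarizable continuum model of toluene are 11.6 kcal/mol for the trifluoromethyl member and 14.0 kcal/mol for the oxazol-2-yl member: the two lie 2.4 kcal/mol apart, and the trifluoromethyl member has the lower barrier. Going from the gas phase to the conductor-like model of toluene, the barrier of the trifluoromethyl member moves by +1.0 kcal/mol, that of the oxazol-2-yl member by +1.4 kcal/mol; the oxazol-2-yl member's barrier less the trifluoromethyl member's makes a gap of +2.0 kcal/mol before the change and of +2.4 kcal/mol after, a move of 0.4 kcal/mol. Across 60 counted pairs of 45 reactions in this class, the same change of medium moves a barrier by 2.1 kcal/mol in the median and a pair's gap by 0.1 kcal/mol, sizes without sign; eight of ten gaps move by 0.4 kcal/mol or less; counted over the 44 pairs whose gap is called in the gas phase: the same order in the conductor-like model of toluene in 42, the other order in none, too close to call in 2; the count holds this pair too. When a further pair of the class is taken up, the gap in the gas phase carries over to the conductor-like model of toluene as it is, within 0.4 kcal/mol in eight cases of ten; a barrier by itself moves by 2.1 kcal/mol in the median, at least twice as far as a gap (0.1 kcal/mol); the 0.4 kcal/mol comes from the spread of the gaps' moves and holds nothing of the error of the continuum model. Here the gap moves by 0.4 kcal/mol and so lies within the 0.4 kcal/mol that eight of ten keep; the trifluoromethyl member has the lower barrier in the gas phase and in the conductor-like model of toluene alike: the order holds.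

How often such an estimate holds was counted on some computed cases of the class; for further cases it may hold less often.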